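In `[CH:3]#[N+:8][CH2-:9].C[C@@H](Br)[CH:6]=[O:4]>>C[C@@H](Br)[C@H:6]1[CH:3]=[N:8][CH2:9][O:4]1`, C3 carries one hydrogen, C9 is a methylene end, and C6 carries one hydrogen and a neighbouring carbon that bears bromine and a methyl group. As drawn, from left to right, this step is a 1,3-dipolar cycloaddition of a nitrile ylide to a carbonyl group. The nitrile ylide is a chain of three heavy atoms: C3 at one end with its triple bond, the formally positive N8 in the middle, and the formally negative C9 at the other end. The carbonyl partner is an aldehyde, with C6 double-bonded to O4; the bromine-bearing carbon is a stereocentre of defined configuration. The product is one neutral molecule containing a five-membered ring with one oxygen and one nitrogen. C3-C6 forms, and C9-O4 forms as a new bond. C6-O4 drops to a single bond. No bond is drawn as broken. The triple bond at C3 appears as a double bond to nitrogen on the product side, and the formal charges are gone. C6 is a ring carbon of defined configuration. The energies are electronic, in the gas phase; by reaction energy is meant the difference between the separate, relaxed molecules of the two sides; the geometries come from B3LYP-D3(BJ)/def2-SVP and stay the same at both levels. For this step the calculation gives a reaction energy of -62.0 kcal/mol at M06-2X/def2-TZVP and of -63.1 kcal/mol at ωB97M-V/def2-TZVP; the shift is -1.1 kcal/mol. In this class, with 51 steps counted, the shift has a median of -1.4 kcal/mol, eight of ten from -1.8 kcal/mol to -1.0 kcal/mol; among those counted, this step lies inside that span. With a further step of this class in hand, take 1.4 kcal/mol off its reaction energy at M06-2X/def2-TZVP to estimate the one at ωB97M-V/def2-TZVP; the margin is 0.4 kcal/mol, that span's farthest reach from its median; it is the shift's spread that the margin measures: how near either level comes to the true value is another matter. Worked on this step, -62.0 kcal/mol less 1.4 kcal/mol makes -63.4 kcal/mol, against -63.1 kcal/mol at ωB97M-V/def2-TZVP, 0.3 kcal/mol away, inside the margin.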